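Notes to self, thiopyran step. What the forecaster could see: the structures, the bonds that change, the level and the medium. What it could not see: any number from the calculation. Everything it said came from the drawing, so the drawing goes down here too, and I start from it.

The step as drawn: `C[C:6]1=[CH:8][CH:3]=[CH:4][S:5][C:9]1(C)C>>C[C:6](/[CH:8]=[CH:3]\[CH:4]=[S:5])=[C:9](C)C`.

The step drawn here, read from left to right, is a six-electron ring opening of a 2H-thiopyran, in which the bond from sulfur to the saturated ring carbon breaks, to an open-chain thiocarbonyl compound with a cis middle double bond.

Going round the ring from sulfur, the atoms are S5, C4, C3, C8, C6 and C9, so the ring has six atoms. C9 is the saturated carbon and carries two methyl groups. C6 carries one methyl group. Setting the two sides against each other: S5-C9 breaks, S5-C4 rises to a double bond, C9-C6 rises to a double bond, and C8-C3 rises to a double bond. C6-C8 drops to a single bond, and so does C3-C4. The open chain ends in a carbon-sulfur double bond at one end and an alkene with four carbon substituents at the other.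

So, from the drawing alone: how high is the climb, how long is the breaking bond at the top, and how far along the path is the top?

The forecaster reasoned that the methyl groups on C9 and C6 would stabilize the forming alkene. It reasoned too that a thioaldehyde double bond would be weak and that the closed ring would keep some conjugation. The forecaster concluded that the open chain should lie above the ring in energy. The step was therefore expected to be endothermic, with the transition state late on the path. The forecaster pictured S5-C9 stretched well past its reactant value at that point, with the cyclic overlap still present and the single bond essentially gone. It reasoned that carbon-sulfur bonds are long and relatively weak, and it judged the barrier accordingly.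

Now the calculation, geometry to begin with. The path has a single stage. The saddle point has a single imaginary frequency of 212i cm-1. How far does the breaking bond stretch? The optimised structures have an S5-C9 distance of 1.86 Å at the reactant end of the path and an S5-C9 distance of 2.68 Å at the transition state. The forecast of 2.50 Å for S5-C9 came out 0.18 Å too short.

Next, how far the bonds have come. The charges are IAO charges and the bond orders are of Wiberg's kind, in the IAO basis, at B3LYP-D3(BJ)/def2-SVP. The breaking bond stands as S5-C9 with a bond order of 0.26 at the transition state. Among the bonds drawn double in the open chain, the saddle point has S5-C4 with a bond order of 1.56, C9-C6 with a bond order of 1.45 and C8-C3 with a bond order of 1.46. The bonds drawn single there come in as C6-C8 with a bond order of 1.33 and C3-C4 with a bond order of 1.36. S5-C9 stands at 76% of its change in bond order. The blind forecast that the transition state would be late holds: the saddle point is late.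

Charges on the two ends of the breaking bond go down as pairs. For the sulfur end the calculation has S5 with a charge of 0.15 e at the reactant end of the path and S5 with a charge of -0.08 e at the transition state. For the carbon end it has C9 with a charge of -0.01 e at the reactant end of the path and C9 with a charge of 0.12 e at the transition state.

Now the energies. What follows is electronic energy at ωB97M-V/def2-TZVP on geometries from B3LYP-D3(BJ)/def2-SVP in the gas phase, with each barrier counted from the minimum at the reactant end of the path, wherever nothing else is named. Across the whole step comes a 26.3 kcal/mol reaction energy at ωB97M-V/def2-TZVP//B3LYP-D3(BJ)/def2-SVP in the gas phase, in electronic energy, between the minima at the two ends of the path. What about the medium? On that question, the barrier, counted from the reactant at its lowest located minimum, moves by 0.5 kcal/mol on the way from the gas phase into the SMD (solvation model based on density) continuum model of acetonitrile, at B3LYP-D3(BJ)/def2-SVP, in electronic energy: the two values count as about the same. Next to it, the barrier, counted from the reactant at its lowest located minimum, moves by 0.5 kcal/mol on the way from the gas phase into the SMD (solvation model based on density) continuum model of toluene, at B3LYP-D3(BJ)/def2-SVP, in electronic energy: the two values count as about the same.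

And how high is the climb itself? Keeping the structures of the saddle point and of the minima on both sides as B3LYP-D3(BJ)/def2-SVP gave them, the barrier in electronic energy above the minimum at the reactant end of the path in the gas phase is 24.4 kcal/mol at B3LYP-D3(BJ)/def2-SVP, 30.4 kcal/mol at M06-2X/6-311+G(d,p), 29.9 kcal/mol at ωB97X-D/6-311+G(d,p), 31.2 kcal/mol at ωB97X-D/def2-TZVP and 32.7 kcal/mol at ωB97M-V/def2-TZVP. The blind forecast of 31.0 kcal/mol for the barrier in electronic energy above the minimum at the reactant end of the path at ωB97M-V/def2-TZVP//B3LYP-D3(BJ)/def2-SVP in the gas phase came out 1.7 kcal/mol too low, which counts as a hit.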